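`C[Si](C)(C)[C@H:1]1[CH:7]=[CH:8][O:6]1>>C[Si](C)(C)/[CH:1]=[CH:7]/[CH:8]=[O:6]`

`Fc1ccc([C@H:1]2[CH:7]=[CH:8][O:6]2)cc1>>Fc1ccc(/[CH:1]=[CH:7]/[CH:8]=[O:6])cc1`

Taken from left to right as drawn, the one reaction is a four-electron ring opening of a 2H-oxete and so is the other.

One change between the two reactions: the group on C1, trimethylsilyl in the trimethylsilyl member and 4-fluorophenyl in the 4-fluorophenyl member. Left-hand side of each: a four-membered ring of C1, C7, C8 and O6, with O6 bonded to both C1 and C8 and a double bond between C7 and C8. Right-hand side of each: an open chain of C1, C7, C8 and O6, with an aldehyde at the O6 end. Bonds, same for both members: O6-C1 breaks, and that opens the ring. O6-C8 rises to a double bond. C7-C1 rises to a double bond. C8-C7 drops to a single bond. Note for later: the group sits directly on C1 on both sides, and C1 is an atom whose bonds change. On the left-hand side C1 holds O6; on the right-hand side it is the chain end, double-bonded to C7. In the trimethylsilyl member, silicon is the atom attached to C1. In the 4-fluorophenyl member, a benzene ring carbon is attached to C1, and the fluorine stands on the ring carbon opposite it, away from every atom whose bonds change.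

Lower means more negative or less positive, and a lower member is named only where the two differ by more than 1.0 kcal/mol; what is compared throughout is the electronic reaction energy in the gas phase; for both members the reaction energy is taken between the reactant and the product, each at its lowest located minimum, right-hand side less left-hand side; the structures of reactants and products were optimised once, at B3LYP-D3(BJ)/def2-SVP, and both levels use them.

The trimethylsilyl member has a reaction energy of -30.5 kcal/mol at B3LYP-D3(BJ)/def2-SVP, the 4-fluorophenyl member one of -34.2 kcal/mol; the 4-fluorophenyl member's reaction energy is the lower of the two, by 3.7 kcal/mol.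

At B3LYP-D3(BJ)/def2-TZVP the reaction energy of the trimethylsilyl member is -32.6 kcal/mol and that of the 4-fluorophenyl member -35.4 kcal/mol: a difference of 2.8 kcal/mol, and the 4-fluorophenyl member lies lower.

The difference, the 4-fluorophenyl member's reaction energy less the trimethylsilyl member's, is itself a reaction energy: that of a formal exchange, the 4-fluorophenyl member's reaction run forwards and the trimethylsilyl member's run backwards.

The trimethylsilyl member's reaction energy shifts by -2.1 kcal/mol between B3LYP-D3(BJ)/def2-SVP and B3LYP-D3(BJ)/def2-TZVP; the 4-fluorophenyl member's shifts by -1.2 kcal/mol; the difference reads -3.7 kcal/mol at B3LYP-D3(BJ)/def2-SVP and -2.8 kcal/mol at B3LYP-D3(BJ)/def2-TZVP and so changes by 0.9 kcal/mol.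

For this class the count runs over 368 pairs, which draw on 264 reactions: by size, reaction energies shift by 0.9 kcal/mol in the median and differences change by 0.6 kcal/mol; eight in ten differences change by no more than 1.2 kcal/mol; for the 303 pairs that can be ranked at B3LYP-D3(BJ)/def2-SVP, the ranking at B3LYP-D3(BJ)/def2-TZVP is the same in 286, reversed in none and too close to call in 17; this pair is part of that count.

If a further pair from the class is to be judged, the difference at B3LYP-D3(BJ)/def2-TZVP can be put equal to the one at B3LYP-D3(BJ)/def2-SVP, a rule that is off by 1.2 kcal/mol or less eight times out of ten; of the 303 ranked pairs the ranking survives in 286; the 0.6 kcal/mol of a difference compares with 0.9 kcal/mol for a reaction energy on its own: larger, though not double; the accuracy of either level is not what these counts test.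

This pair's own difference changes by 0.9 kcal/mol between the two settings, within the rule's 1.2 kcal/mol; at B3LYP-D3(BJ)/def2-SVP as at B3LYP-D3(BJ)/def2-TZVP, the lower reaction energy belongs to the 4-fluorophenyl member.

How often such an estimate holds was counted on some computed cases of the class; for further cases it may hold less often.

B3LYP-D3(BJ)/def2-TZVP puts the reaction energies too low: on the same geometries ωB97M-V/def2-TZVP gives -27.5 kcal/mol for the trimethylsilyl member and -28.4 kcal/mol for the 4-fluorophenyl member. By those values the two reaction energies are too close to rank.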